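Begin with the groups around the reacting atoms. In `C#C[C:9](C)([OH:4])[CH3:6]` the carbinol carbon C9 carries an ethynyl group, two methyl groups and the hydroxyl oxygen O4, which bears H4. One of the methyl carbons is C6. The partner is carbon dioxide, `O=[C:2]=[O:5]`, with its carbon C2 and one oxygen, O5, taking part. The products are acetic acid, `[CH3:6][C:2](=O)[OH:5]`, and the alkynyl ketone `C#C[C:9](C)=[O:4]`. Comparing the two sides, C6-C2 forms and O5-H4 forms, while C6-C9 breaks and H4-O4 breaks. C9-O4 rises to a double bond, and C2-O5 drops to a single bond. At the saddle point the reacting atoms form a ring of six.

What would one expect from the drawings alone? The forecaster reasoned that handing a methyl group from one carbon to another should be very costly, since the migrating carbon would have no low-lying orbital to bridge both partners. It would therefore be partly detached from one carbon and only weakly gripped by the other. The forecaster thought that bending carbon dioxide would add a further penalty. The forecaster judged that the bonds made and lost are of like kinds, so that the energy balance would offer little help with the barrier. The forecaster argued that O5 should be a poor base until C2 begins to receive the methyl group. It reasoned that heavy-atom motion would dominate, so the carbon-carbon bond was expected to be strongly stretched. The hydrogen was expected to be only partly shifted and to sit closer to O4 than to O5.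

The saddle point and the energies are the RGD1 data set's: electronic energies at B3LYP-D3/TZVP in the gas phase, each side as the set optimised it, each molecule on its own. The set assigned the saddle point to this reaction with a trained classifier and reports no path followed from it at a DFT level. Bond orders (Wiberg, IAO basis) and IAO charges are ours, at B3LYP-D3(BJ)/def2-SVP on the set's geometries.

The optimised saddle point has lengths of 2.01 Å for C6-C2 and 1.56 Å for O5-H4 and 2.35 Å for C6-C9 and 1.01 Å for H4-O4 at the transition state. For the breaking carbon-carbon bond, the forecast of 2.15 Å for C6-C9 was 0.20 Å too short. On the hydroxyl bond: the forecast of 1.15 Å for H4-O4 was 0.14 Å too long, which counts as a hit. How far has each bond changed in this one picture? On the methyl side, C6-C9 stands at 65% of its change in bond order, and C6-C2 stands at 45% of its change in bond order. On the hydrogen side, H4-O4 stands at 23% of its change in bond order, and O5-H4 stands at 21% of its change in bond order. The blind forecast that C6-C9 would be further along than H4-O4 at the transition state holds: at the transition state, H4-O4 is less advanced than C6-C9. Over the whole ring, on average the four forming and breaking bonds stand at 38% of their change in bond order at the transition state, and this is an early transition state.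

How high is the climb? The calculation finds a 69.8 kcal/mol barrier above the separate reactants. The blind forecast of 85.0 kcal/mol for the barrier was 15.2 kcal/mol too high. Setting the two sides against each other gives a reaction energy that comes to 17.4 kcal/mol. For the way back there is a reverse barrier above the separate products that comes to 52.4 kcal/mol. A second calculation, at the more reliable ωB97M-V/def2-TZVP//B3LYP-D3(BJ)/def2-SVP and with each molecule at its lowest located minimum, gives this step a forward barrier of 78.6 kcal/mol.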